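Which bonds have to be made and broken in `C/[N+:9]([CH2-:1])=[CH:5]\C#N.CN(C)C(=O)[CH:7]=[CH2:8]>>CN(C)C(=O)[C@H:7]1[CH2:1][N:9](C)[C@H:5](C#N)[CH2:8]1`?

As drawn, from left to right, this step is a 1,3-dipolar cycloaddition of an azomethine ylide to an alkene.

Two new bonds are made, C5-C8 and C1-C7, and no bond breaks. C8-C7 and C5-N9 each drop to a single bond.

What does the ylide carry at its reacting atoms? C1 is a methylene end with a formal negative charge, and it is bonded to N9. N9 has a formal positive charge, a methyl group and a double bond to C5. C5 bears one hydrogen and the cyano group. As drawn, the cyano group stands on the same side of that double bond as the methyl group on N9, across from C1.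

What does the alkene carry? C7 bears one hydrogen and the dimethylamide group, attached through its carbonyl carbon. C8 is an unsubstituted methylene end. The new bonds therefore join C8 to the carbon with the cyano group, and C7 to the methylene end of the ylide.

What is new in the product? It has a five-membered ring of C1, N9, C5, C8 and C7, with one nitrogen. N9 is now a neutral ring nitrogen with its methyl group. C5 and C7 each bear one hydrogen and their group, and both are drawn as stereocentres. C1 and C8 are ring methylene groups. The cyano group, the carbonyl group and the amide nitrogen stay as drawn on both sides.

What shape has the transition state of this step? It is exo, with the amide carbonyl group s-cis to the reacting C8-C7 double bond.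

Both barriers are electronic energies in the gas phase, counted from the complex of the two partners, on geometries from B3LYP-D3(BJ)/def2-SVP. A complex of the two molecules lies 9.8 kcal/mol below them at B3LYP-D3(BJ)/def2-SVP, and the saddle point 8.1 kcal/mol below them: counted from the separated molecules the barrier would be negative, so the barriers here count from the complex. Keep basis-set superposition in mind: with a double-zeta basis, partners that sit close use each other's basis functions, so the complex and the saddle point both come out a few kcal/mol too low relative to the separated molecules.

The barrier of this step: 1.7 kcal/mol at B3LYP-D3(BJ)/def2-SVP; 2.3 kcal/mol at ωB97M-V/def2-TZVP; the move, +0.6 kcal/mol. That move has a median of +1.5 kcal/mol in its class (308 steps computed alike) and runs from +0.4 kcal/mol to +2.5 kcal/mol in eight of ten: this step lies inside that span. Add the class's median to a barrier at B3LYP-D3(BJ)/def2-SVP: in eight of ten or more of these steps the sum lay within 1.1 kcal/mol of the barrier at ωB97M-V/def2-TZVP; on a next step of the class allow for as much. For this step the sum is 3.2 kcal/mol and the barrier at ωB97M-V/def2-TZVP 2.3 kcal/mol: 0.9 kcal/mol apart, within the allowance; with nothing added the two barriers lie 0.6 kcal/mol apart; this step is itself among the 308 steps counted.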